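What does the step `O=[C:8]=[CH:5]F.O=[C:2]=[CH:7]C(F)(F)F>>O=[C:8]1[C@@H:5](F)[C:2](=O)[C@@H:7]1C(F)(F)F` do, bond by bond, to its two molecules? C5 carries a fluorine and a hydrogen, and C7 carries a trifluoromethyl group and a hydrogen; these two carbons are doubly bonded to the carbonyl carbons C8 and C2 respectively. The step drawn here, read from left to right, is a [2+2] cycloaddition of two ketenes to a cyclobutane-1,3-dione. The left side holds two separate ketenes, `O=[C:8]=[CH:5]F` with the fluorine and `O=[C:2]=[CH:7]C(F)(F)F` with the trifluoromethyl group. The right side holds one molecule, `O=[C:2]1[C@H:5](F)[C:8](=O)[C@H:7]1C(F)(F)F`, a four-membered ring of carbon atoms with two ketone groups at alternating ring positions. C5-C2 is a new bond, and it joins the carbon bearing the fluorine to the carbonyl carbon of the partner. C8-C7 is a new bond too, and it joins the carbonyl carbon of the fluorine-bearing ketene to the carbon bearing the trifluoromethyl group. C5-C8 drops to a single bond, and so does C7-C2. In the product, C5 and C7 each have bonds to both carbonyl carbons, and each is drawn as a stereocentre with a set configuration. All energies are electronic energies in the gas phase; a reaction energy is the difference between the separate, relaxed molecules of the two sides; the two levels differ in how the energy is computed, not in the structures: the geometries are those of B3LYP-D3(BJ)/def2-SVP. The reaction energy of this step is -33.6 kcal/mol at B3LYP-D3(BJ)/def2-SVP, -26.3 kcal/mol at B3LYP-D3(BJ)/def2-TZVP; that is a shift of +7.3 kcal/mol. Within the class, over 52 counted steps, shifts run from +6.0 kcal/mol to +8.0 kcal/mol in eight cases of ten, with a median of +6.9 kcal/mol; this step is not among those counted; it lies inside that span. As to a further step of the class, the class's rule gives that step's reaction energy at B3LYP-D3(BJ)/def2-TZVP as the one at B3LYP-D3(BJ)/def2-SVP plus 6.9 kcal/mol, usually to within 1.1 kcal/mol, that span's farthest reach from its median; that margin is on the change of level alone. This step by the rule: -33.6 kcal/mol plus 6.9 kcal/mol comes to -26.7 kcal/mol; the value computed at B3LYP-D3(BJ)/def2-TZVP is -26.3 kcal/mol; the two values lie 0.4 kcal/mol apart, inside the margin.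

How often such an estimate holds was counted on some computed cases of the class; for further cases it may hold less often.

This step's reaction energy is better taken from ωB97M-V/def2-TZVP, which on the same geometries gives -32.7 kcal/mol.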